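`C[N:7]=[C:5]=Nc1ncco1.C[C:9](=[O:2])[OH:8]`

Let us begin with what the board shows. In the left-hand molecule, C5 sits between two nitrogens and is drawn double-bonded to each. N7 carries a methyl group. The other nitrogen carries a five-membered ring with one oxygen and one nitrogen in it, attached through the ring carbon that stands between those two atoms. The partner is acetic acid: C9 carries a methyl group, the doubly bonded O2 and the hydroxyl oxygen O8, and O8 holds H8.

Written out with its labels, the step is `C[N:7]=[C:5]=Nc1ncco1.C[C:9](=[O:2])[OH:8]>>C[NH:7]/[C:5](=N/c1ncco1)[O:2][C:9](C)=[O:8]`.

The step drawn here, read from left to right, is an addition of a carboxylic acid to a carbodiimide over a ring of six, giving the O-acylisourea.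

Now we read the two sides against each other. H8 moves from O8 to N7, and O2 joins C5. The bonds N7-H8 and C5-O2 form, and O8-H8 breaks. On the drawn structures, N7-C5 drops to a single bond. O2-C9 also drops to a single bond, and C9-O8 rises to a double bond.

The saddle point and the minima on both sides come from optimisation at B3LYP-D3(BJ)/def2-SVP. Every other level we write up here is a single point on those same structures. How high is the barrier at the geometry's own level? What does each of the other levels give for this one saddle point? And how far does each number lie from the first?

Unless something else is named, an energy here is an electronic energy at B3LYP-D3(BJ)/def2-SVP in the gas phase and a barrier is counted from the separated molecules. For this addition, the calculation finds a barrier that comes to 5.2 kcal/mol above the separated molecules, in electronic energy at B3LYP-D3(BJ)/def2-SVP in the gas phase. We keep the structures and change the basis set, and next comes a barrier that comes to 5.9 kcal/mol above the separated molecules, in electronic energy at B3LYP-D3(BJ)/6-31G(d)//B3LYP-D3(BJ)/def2-SVP in the gas phase. The next entry on the board is a barrier that comes to 8.4 kcal/mol above the separated molecules, in electronic energy at PBE0-D3(BJ)/def2-TZVP//B3LYP-D3(BJ)/def2-SVP in the gas phase. Beside it we write a barrier that comes to 11.1 kcal/mol above the separated molecules, in electronic energy at ωB97M-V/def2-TZVP//B3LYP-D3(BJ)/def2-SVP in the gas phase. The list of barriers closes with a barrier that comes to 13.2 kcal/mol above the separated molecules, in electronic energy at ωB97X-D/def2-TZVP//B3LYP-D3(BJ)/def2-SVP in the gas phase.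

What about the two ends of the step? We start a second column with a reaction energy of -25.4 kcal/mol between the separate, relaxed molecules of the two sides, in electronic energy at B3LYP-D3(BJ)/def2-SVP in the gas phase. Under that entry goes a reaction energy of -25.6 kcal/mol between the separate, relaxed molecules of the two sides, in electronic energy at B3LYP-D3(BJ)/6-31G(d)//B3LYP-D3(BJ)/def2-SVP in the gas phase. The third line holds a reaction energy of -23.0 kcal/mol between the separate, relaxed molecules of the two sides, in electronic energy at PBE0-D3(BJ)/def2-TZVP//B3LYP-D3(BJ)/def2-SVP in the gas phase. The fourth line holds a reaction energy of -23.2 kcal/mol between the separate, relaxed molecules of the two sides, in electronic energy at ωB97M-V/def2-TZVP//B3LYP-D3(BJ)/def2-SVP in the gas phase. The column closes with a reaction energy of -20.9 kcal/mol between the separate, relaxed molecules of the two sides, in electronic energy at ωB97X-D/def2-TZVP//B3LYP-D3(BJ)/def2-SVP in the gas phase.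

Now we return to the barriers and take the differences, line by line, in the same order. With B3LYP-D3(BJ)/def2-SVP as the reference, B3LYP-D3(BJ)/6-31G(d)//B3LYP-D3(BJ)/def2-SVP moves the barrier, counted from the separated molecules, by no more than 0.7 kcal/mol, in electronic energy in the gas phase: the two values count as about the same. On the next line, with B3LYP-D3(BJ)/def2-SVP as the reference, PBE0-D3(BJ)/def2-TZVP//B3LYP-D3(BJ)/def2-SVP gives a barrier, counted from the separated molecules, that is 3.2 kcal/mol higher, in electronic energy in the gas phase. One line down, with B3LYP-D3(BJ)/def2-SVP as the reference, ωB97M-V/def2-TZVP//B3LYP-D3(BJ)/def2-SVP gives a barrier, counted from the separated molecules, that is 5.9 kcal/mol higher, in electronic energy in the gas phase. On the final line, with B3LYP-D3(BJ)/def2-SVP as the reference, ωB97X-D/def2-TZVP//B3LYP-D3(BJ)/def2-SVP gives a barrier, counted from the separated molecules, that is 8.0 kcal/mol higher, in electronic energy in the gas phase.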